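A: Read the drawn reactant `[CH2:3]=[CH:5]/[CH:4]=[CH:1]\[C@H:7](C)Oc1ccccc1`. C7 carries a methyl group, a phenoxy group and the hydrogen H7, and it is joined to C1. The chain runs on through C4 and C5 to the terminal methylene carbon C3.
B: Which bonds must change to reach `[CH3:3]/[CH:5]=[CH:4]\[CH:1]=[C:7](/C)Oc1ccccc1`?
A: H7-C7 breaks and H7-C3 forms. C7-C1 rises to a double bond, C1-C4 drops to a single bond, C4-C5 rises to a double bond, and C5-C3 drops to a single bond.
B: What would one say about the height of the climb from the structures alone?
A: The forecaster pictured the hydrogen shared between the two chain ends in a cyclic array. It reasoned that such a shift without charge separation should cost much energy. The forecaster argued that an oxygen lone pair on the carbon giving up the hydrogen would feed into the developing pi system and weaken the breaking bond, so that the barrier should come out under that of an unsubstituted chain. The methyl group was expected to push the same way.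
B: And the energy of the reaction?
A: The forecaster reasoned that the product should gain alkene substitution and conjugation of oxygen with the diene, so the step was expected to release energy. It thought that the arrangement about the new double bond might take some of that back.
B: Then fix the convention.
A: For the energies, what follows is electronic energy at ωB97M-V/def2-TZVP on geometries from B3LYP-D3(BJ)/def2-SVP in the gas phase wherever nothing else is named, with each barrier counted from the reactant at its lowest located minimum. For this saddle point the calculation gives a barrier of 37.3 kcal/mol in electronic energy above the reactant at its lowest located minimum at ωB97M-V/def2-TZVP//B3LYP-D3(BJ)/def2-SVP in the gas phase.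
B: How does that compare?
A: The blind forecast of 32.0 kcal/mol for the barrier in electronic energy above the reactant at its lowest located minimum at ωB97M-V/def2-TZVP//B3LYP-D3(BJ)/def2-SVP in the gas phase lies 5.3 kcal/mol under the calculated value.
B: From where else can one count?
A: The path itself ends in a minimum of its own, and from there one finds a barrier of 35.6 kcal/mol in electronic energy above the minimum at the reactant end of the path at ωB97M-V/def2-TZVP//B3LYP-D3(BJ)/def2-SVP in the gas phase.
B: And with other levels on the same geometries?
A: Keeping the structures of the saddle point and of the minima on both sides as B3LYP-D3(BJ)/def2-SVP gave them, the barrier in electronic energy above the reactant at its lowest located minimum in the gas phase is 33.1 kcal/mol at B3LYP-D3(BJ)/def2-SVP, 34.4 kcal/mol at B3LYP-D3(BJ)/6-31G(d), 34.9 kcal/mol at B3LYP-D3(BJ)/def2-TZVP, 36.2 kcal/mol at M06-2X/6-31G(d) and 37.3 kcal/mol at ωB97M-V/def2-TZVP. Against the geometry's own level, going from B3LYP-D3(BJ)/def2-SVP to M06-2X/6-31G(d)//B3LYP-D3(BJ)/def2-SVP, in electronic energy in the gas phase, raises the barrier, counted from the reactant at its lowest located minimum, by 3.1 kcal/mol.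
B: Now the two sides of the step.
A: The computed result is a -4.5 kcal/mol reaction energy in electronic energy between the separate, relaxed molecules of the two sides at ωB97M-V/def2-TZVP//B3LYP-D3(BJ)/def2-SVP in the gas phase. On that quantity, the blind forecast of -7.0 kcal/mol for the reaction energy in electronic energy between the separate, relaxed molecules of the two sides at ωB97M-V/def2-TZVP//B3LYP-D3(BJ)/def2-SVP in the gas phase lies 2.5 kcal/mol under the calculated value.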